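`CC(=O)/[CH:3]=[N+:6](/C)[O-:8].CC[C:9](C)=[CH2:4]`

I have this reaction in front of me: how are its new bonds made, and how high is the climb on the way?

Let us start with the ring of five atoms in which the bonds change: C3, N6 and O8 belong to one molecule, C4 and C9 to the other. Here they are with their labels: `CC(=O)/[CH:3]=[N+:6](/C)[O-:8].CC[C:9](C)=[CH2:4]>>CC[C@:9]1(C)[O:8][N:6](C)[C@@H:3](C(C)=O)[CH2:4]1`. The step drawn here, read from left to right, is a 1,3-dipolar cycloaddition of a nitrone to an alkene.

Now read the structures on the left. In the nitrone, C3 carries a hydrogen and a carbonyl group and is double-bonded to N6. N6 carries a methyl group and a formal positive charge, and it is also bonded to O8, which holds the formal negative charge. In the alkene, C4 is a methylene end, double-bonded to C9, and C9 bears a methyl group and an ethyl group.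

Next, compare the two sides of the arrow. C3-C4 is one new bond and O8-C9 is the other. C3-N6 drops to a single bond, and C4-C9 drops to a single bond. On the right, O8, N6, C3, C4 and C9 make up a five-membered ring, and the formal charges are gone. The drawing also marks C3 and C9 as stereocentres. The transition state on this path is exo, with methyl as the reference group on the alkene, and in it the carbonyl group on C3 is s-trans to the reacting C3-N6 double bond.

Two conventions are needed from here on. Unless something else is named, barriers are counted from the complex of the two partners and given in electronic energy, in the gas phase, at B3LYP-D3(BJ)/def2-SVP. By bond order is meant the Wiberg bond order in the IAO basis, by charge the IAO charge.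

We can now walk along the path. In the calculation, with C3-C4 and O8-C9 in view, the point at 26% of the stretch of the path in which the bonds change has an electronic energy at B3LYP-D3(BJ)/def2-SVP in the gas phase of 12.2 kcal/mol above the complex of the two partners, with 2.43 Å for C3-C4 (bond order 0.16), 2.35 Å for O8-C9 (0.14).

Where does the transition state lie? The transition state is reached at 47% of the stretch of the path in which the bonds change.

How high does the path stand at that transition state? The calculation gives a barrier of 15.8 kcal/mol at B3LYP-D3(BJ)/def2-SVP in the gas phase, in electronic energy, above the complex of the two partners. Beside it stands a barrier of 18.7 kcal/mol at ωB97M-V/def2-TZVP//B3LYP-D3(BJ)/def2-SVP in the gas phase, in electronic energy, above the complex of the two partners.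

How far have the two forming bonds come at that transition state? At the transition state the two forming bonds stand, on average, at 38% of their change in bond order; under 40% counts as early and over 60% as late, so it is early; the per cent of the stretch measures something else, the place on the way.

Along the path the bonds change in one stage.

Now return to C3-C4 and O8-C9 on the path: the point at 51% of the stretch of the path in which the bonds change has an electronic energy at B3LYP-D3(BJ)/def2-SVP in the gas phase of 15.7 kcal/mol above the complex of the two partners, with 2.11 Å for C3-C4 (bond order 0.45), 2.11 Å for O8-C9 (0.36).

The path goes on beyond the point at 51% of that stretch: the energy there is still 38.3 kcal/mol above the minimum at the product end of the path. The step as a whole comes out with a -22.6 kcal/mol reaction energy at B3LYP-D3(BJ)/def2-SVP in the gas phase, in electronic energy, between the minima at the two ends of the path.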